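`C[O:6][C:5]Cl.C[SiH:7](C)c1c(F)c(F)c(F)c(F)c1F`

We start at the board with what is drawn. C5 carries the methoxy oxygen O6 and a chlorine, and those are its only two substituents. Its partner is Si7, which holds two methyl groups, a pentafluorophenyl ring and H7. The reaction as drawn is `C[O:6][C:5]Cl.C[SiH:7](C)c1c(F)c(F)c(F)c(F)c1F>>C[O:6][C@@H:5](Cl)[Si:7](C)(C)c1c(F)c(F)c(F)c(F)c1F`. On the right, C5-Si7 and C5-H7 are new bonds, and Si7-H7 breaks. The step drawn here, read from left to right, is an insertion of a singlet carbene into the Si-H bond of a hydrosilane.

How high is the climb to the saddle point? What happens to that height when we change the kind of energy, and from where do we count it?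

We settle the convention: the level is ωB97M-V/def2-TZVP//B3LYP-D3(BJ)/def2-SVP in the gas phase, the energies are given in electronic energy and a barrier is counted from the separated molecules, unless something else is named. The saddle point then has a barrier of 5.4 kcal/mol above the separated molecules, in electronic energy at ωB97M-V/def2-TZVP//B3LYP-D3(BJ)/def2-SVP in the gas phase.

Zero-point energy is the next term, and with it the step has a barrier of 6.1 kcal/mol above the separated molecules, in electronic energy with zero-point energy at ωB97M-V/def2-TZVP//B3LYP-D3(BJ)/def2-SVP in the gas phase. At B3LYP-D3(BJ)/def2-SVP in the gas phase, electronic energy with zero-point energy in place of electronic energy moves the barrier, counted from the separated molecules, by 0.7 kcal/mol: the two values count as about the same.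

Now we turn to enthalpy, where the calculation finds a barrier of 5.8 kcal/mol above the separated molecules, in enthalpy at ωB97M-V/def2-TZVP//B3LYP-D3(BJ)/def2-SVP in the gas phase. At B3LYP-D3(BJ)/def2-SVP in the gas phase, enthalpy in place of electronic energy moves the barrier, counted from the separated molecules, by 0.4 kcal/mol: the two values count as about the same.

Free energy comes next, and for this saddle point we write down a barrier of 18.8 kcal/mol above the separated molecules, in free energy (harmonic, 1 atm) at ωB97M-V/def2-TZVP//B3LYP-D3(BJ)/def2-SVP in the gas phase. At B3LYP-D3(BJ)/def2-SVP in the gas phase, free energy (harmonic, 1 atm) in place of electronic energy raises the barrier, counted from the separated molecules, by 13.4 kcal/mol.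

We then change the treatment of the low modes, and the free energy stands at a barrier of 19.7 kcal/mol above the separated molecules, in free energy (low modes after Grimme, 1 atm) at ωB97M-V/def2-TZVP//B3LYP-D3(BJ)/def2-SVP in the gas phase.

One more choice remains. The standard state of a free energy is the reference condition at which each species is counted, and for dissolved species that condition is a fixed molar concentration. With that reference, the harmonic free energy gives a barrier of 16.9 kcal/mol above the separated molecules, in free energy (harmonic, 1 M) at ωB97M-V/def2-TZVP//B3LYP-D3(BJ)/def2-SVP in the gas phase. The low-mode treatment gives a barrier of 17.8 kcal/mol above the separated molecules, in free energy (low modes after Grimme, 1 M) at ωB97M-V/def2-TZVP//B3LYP-D3(BJ)/def2-SVP in the gas phase.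

Now for the zero of the count. The two partners can start apart, or from the complex that they form. Counting from that complex in electronic energy, we have a barrier of 9.3 kcal/mol above the complex of the two partners, in electronic energy at ωB97M-V/def2-TZVP//B3LYP-D3(BJ)/def2-SVP in the gas phase. In free energy with the low-mode treatment, the same start gives a barrier of 11.4 kcal/mol above the complex of the two partners, in free energy (low modes after Grimme, 1 atm) at ωB97M-V/def2-TZVP//B3LYP-D3(BJ)/def2-SVP in the gas phase.

How far apart do the two zeros lie? Counted from the complex of the two partners the barrier in electronic energy at B3LYP-D3(BJ)/def2-SVP in the gas phase is 5.8 kcal/mol higher than counted from the separated molecules. The depth of the complex is no sharp number here: in a double-zeta basis close partners borrow each other's basis functions, and that lowers both the complex and the transition state by a few kcal/mol against the separated molecules.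

Where does the step lead? The path shows a -61.1 kcal/mol reaction energy between the minima at the two ends of the path, in electronic energy at B3LYP-D3(BJ)/def2-SVP in the gas phase. The step has a -59.4 kcal/mol reaction energy between the minima at the two ends of the path, in electronic energy at ωB97M-V/def2-TZVP//B3LYP-D3(BJ)/def2-SVP in the gas phase.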